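Take the bonds that have to be made and broken in this reaction: `O=[S@@:3](c1ccccn1)[O:9][CH2:5][CH:2]=[CH2:1]>>O=[S@:3](c1ccccn1)([CH2:1][CH:2]=[CH2:5])=[O:9]`. As drawn, from left to right, this step is a [2,3] rearrangement of an allyl sulfinate to an allyl sulfone. Which bonds are they? The new bond is C1-S3, and the bond that breaks is C5-O9. What do you see at S3 in the reactant? You see three groups on it: a doubly bonded oxygen, a pyridine ring attached through the ring carbon next to nitrogen, and O9, singly bonded to S3. O9 carries the allyl chain. Follow that chain from the methylene carbon C5 to C2, which bears one hydrogen, and on to the terminal methylene carbon C1; C1-C2 is its double bond. Now look at the product. You find four partners on S3: two doubly bonded oxygens, one of them O9, the pyridine ring, and C1. C1-C2 drops to a single bond, C2-C5 rises to a double bond, and O9-S3 rises to a double bond. C5 is now the terminal methylene carbon. And the saddle point? There the reacting atoms S3, O9, C5, C2 and C1 form a ring of five atoms. As its zero a barrier has the reactant at its lowest located minimum; the geometries are those optimised in the gas phase, and a solvent model enters by single-point energies on them; the level is B3LYP-D3(BJ)/def2-SVP throughout, and the kind of energy is electronic. The barrier of this step is 33.0 kcal/mol in the gas phase, 32.1 kcal/mol in a conductor-like polarizable continuum model of toluene; that makes a shift of -0.9 kcal/mol. In the class as counted, 96 steps, the median shift of the barrier is -1.7 kcal/mol; eight of ten lie between -2.4 kcal/mol and -1.4 kcal/mol; this step belongs to those counted and lies above that span. Turning to a further step of this class, take 1.7 kcal/mol off the value in the gas phase, and the result estimates that step's barrier in the conductor-like model of toluene; the margin that goes with the estimate is 0.7 kcal/mol, the span's greatest distance from the median; the margin speaks of the shift alone and leaves open whether the continuum model is right. On the present step 33.0 kcal/mol less 1.7 kcal/mol comes out at 31.3 kcal/mol; in the conductor-like model of toluene the calculation finds 32.1 kcal/mol, so that 0.8 kcal/mol lies between the two, outside the margin; had nothing been taken off, 0.9 kcal/mol would lie between the two.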